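`N#CCC(=O)[N:2]=[S@@:1](c1ccccc1)[CH2:3][CH3:7]`

Read off the drawing, the sulfur S1 carries a phenyl ring and an ethyl group, and the nitrogen N2 carries an acyl group that ends in a cyano group: `N#CCC(=O)[N:2]=[S@@:1](c1ccccc1)[CH2:3][CH3:7]>>[CH2:7]=[CH2:3].N#CCC(=O)[NH:2][S:1]c1ccccc1`. The step drawn here, read from left to right, is a syn elimination of a sulfilimine over five centres, the nitrogen taking the beta hydrogen, giving an alkene and a sulfenamide. The left side is one molecule, `[CH3:7][CH2:3][S@@:1](=[N:2]C(=O)CC#N)c1ccccc1`. Its ethyl group is joined to S1 through the methylene carbon C3, and its methyl carbon C7 bears H7, the hydrogen that ends on N2. Between N2 and the cyano group stand the carbonyl carbon and one methylene carbon. S1 is drawn as a stereocentre with a set handedness, and N2 is drawn with a double bond to it. No atom carries a formal charge on either side of the drawing. The right side is two molecules. The smaller one, `[CH2:7]=[CH2:3]`, is ethene, built from C3 and C7 with their hydrogens. The other, `N#CCC(=O)[NH:2][S:1]c1ccccc1`, is the sulfenamide, with N2 as an amide nitrogen bearing the former H7 and joined to S1 by a single bond. On the product side one bond is new: H7-N2 forms. Two bonds are gone: H7-C7 breaks, taking one of the three hydrogens off C7, and C3-S1 breaks, leaving S1 with two neighbours and no stereo mark. C7-C3 rises to a double bond. A reaction energy here is the product side's energy less the reactant side's, taken between the separate, relaxed molecules of the two sides; the class is one in which one molecule becomes two; the level is B3LYP-D3(BJ)/def2-SVP in the gas phase, for geometries and harmonic frequencies too; 298.15 K, every species an ideal gas at 1 atm. This step has an electronic reaction energy of 0.4 kcal/mol; in free energy it stands at -13.1 kcal/mol: a correction of -13.5 kcal/mol. One molecule ends as two, so vibration has turned into free motion: the entropy term alone comes to -11.6 kcal/mol; zero-point energy and thermal enthalpy make up the other -1.9 kcal/mol of the correction. Class aside, over 8,144 computed steps in which one molecule becomes two, none larger than 24 non-hydrogen atoms, around a median of -15.1 kcal/mol, four in five of the corrections lie from -17.1 kcal/mol to -13.3 kcal/mol; where no class is known, take 15.1 kcal/mol off the electronic reaction energy and keep a margin of 2.0 kcal/mol. The margin is too narrow for some kinds of splitting, though, which take off about 18 kcal/mol. -14.2 kcal/mol is the median correction of 39 counted steps of this one class; four in five of them lie from -15.4 kcal/mol to -13.5 kcal/mol; this step lies at the upper end of that range. On a further step of the class the estimate of the reaction energy in free energy is its electronic reaction energy less 14.2 kcal/mol, give or take 1.2 kcal/mol, that range's farthest reach from its median; what the margin covers is the correction's spread, not the error of a reaction energy. Here the rule by the count of molecules yields -14.7 kcal/mol and the calculation -13.1 kcal/mol: a gap of 1.6 kcal/mol, inside that rule's margin of 2.0 kcal/mol. With the class's median instead, 0.4 kcal/mol less 14.2 kcal/mol makes -13.8 kcal/mol, 0.7 kcal/mol away from the computed -13.1 kcal/mol, inside the class's margin of 1.2 kcal/mol; of the two the class's rule lands nearer.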